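What would a forecaster think first on seeing `Br/[CH:4]=[CH:9]/[CH:5]=[CH2:7].O=C1C=C(Br)C(=O)[CH:8]=[CH:3]1>>O=C1C=C(Br)C(=O)[C@H:8]2[CH2:7][CH:5]=[CH:9][C@@H:4](Br)[C@@H:3]12`? The forecaster thought of the ring that holds C3 and C8 as a strong electron acceptor because both carbons were conjugated to carbonyl groups. It reasoned that the bromine on the remote double bond would pull still more density out of that ring.

As drawn, from left to right, this step is a Diels-Alder reaction. Partner A is `[CH2:7]=[CH:5]/[CH:9]=[CH:4]/Br`, which bears C4, C5, C7 and C9, and partner B is `O=C1[CH:3]=[CH:8]C(=O)C(Br)=C1`, which bears C3 and C8.

What can be read off the drawing before anything else? C7 is the bare methylene end of partner A, and C4 is the end that bears a bromine. In partner B the ring double bond C8-C3 is the one that reacts, and a second bromine stands on the other ring double bond. Two bonds form, C7-C8 and C4-C3, and a new ring closes. C5-C9 rises to a double bond, while C7-C5, C9-C4 and C8-C3 each drop to a single bond.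

What about the giving side? The forecaster judged that partner A would be less ready to give. It reasoned that the bromine at C4 would withdraw a little and donate only weakly. The forecaster concluded that the pull of partner B should still outweigh this in setting the barrier.

And the two forming bonds? The forecaster argued that C7 should carry the larger frontier coefficient and meet C8 unhindered. C4 should approach C3 more reluctantly, since the halogen would damp the nucleophilic character of that end. So C7-C8 should be the shorter bond, and C4-C3 should lag. How would the transition state look? The forecaster judged that it would be central, with bond formation and the pi systems only partly done.

What has to be fixed before any height can be named? For all that comes now, the level is M06-2X/def2-TZVP//B3LYP-D3(BJ)/def2-SVP in the gas phase, the energies are given in electronic energy with zero-point energy and a barrier is counted from the separated molecules, unless something else is named.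

A first figure for the climb is a 6.5 kcal/mol barrier in electronic energy above the separated molecules at B3LYP-D3(BJ)/def2-SVP in the gas phase. The working figure is a 14.8 kcal/mol barrier in electronic energy with zero-point energy above the separated molecules at M06-2X/def2-TZVP//B3LYP-D3(BJ)/def2-SVP in the gas phase. The blind forecast of 17.5 kcal/mol for the barrier in electronic energy with zero-point energy above the separated molecules at M06-2X/def2-TZVP//B3LYP-D3(BJ)/def2-SVP in the gas phase proved 2.7 kcal/mol too high.

What does the whole step deliver? The calculation arrives at a -36.9 kcal/mol reaction energy in electronic energy with zero-point energy between the separate, relaxed molecules of the two sides at M06-2X/def2-TZVP//B3LYP-D3(BJ)/def2-SVP in the gas phase.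

What is the climb made of? Reaching the shape of the saddle point comes at a price for each partner, and the electronic distortion energy of partner B at B3LYP-D3(BJ)/def2-SVP in the gas phase, 10.9 kcal/mol, is smaller than that of partner A, 21.5 kcal/mol. What do the partners offer each other once distorted? The calculation finds an electronic interaction energy of -26.0 kcal/mol between the two distorted partners at the transition state at B3LYP-D3(BJ)/def2-SVP in the gas phase. Which frontier pair sits closer? The gap from the HOMO of partner B to the LUMO of partner A at B3LYP-D3(BJ)/def2-SVP, 6.4 eV, is larger than the gap from the HOMO of partner A to the LUMO of partner B at B3LYP-D3(BJ)/def2-SVP, 2.6 eV.

Does anything stand between the two ends of the reaction? The path has a single stage.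

Next comes the geometry. At the transition state the reacting atoms form a ring of six atoms, in the endo arrangement. How long are the new bonds at that point? The optimised structure has C7-C8 measuring 2.12 Å at the transition state. The forecast of 2.15 Å for C7-C8 proved 0.03 Å too long, which counts as a hit. The other new bond shows C4-C3 measuring 2.33 Å. The forecast of 2.40 Å for C4-C3 proved 0.07 Å too long, which counts as a hit. For scale, the path ends with C7-C8 measuring 1.53 Å at the product end of the path and C4-C3 measuring 1.53 Å.

Lengths alone leave open how much bonding has taken place, and a second measure is needed. That measure is bond order, and by bond order is meant the Wiberg bond order in the IAO basis, by charge the IAO charge, at B3LYP-D3(BJ)/def2-SVP. The bond order of C4-C3 at the transition state, 0.31, is smaller than that of C7-C8, 0.42. Inside partner A stand a C5-C9 bond order of 1.42 at the transition state, a C7-C5 bond order of 1.42 and a C9-C4 bond order of 1.44. Inside partner B stands a C8-C3 bond order of 1.38.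

How much charge has crossed at this point? Partner A has given up 0.18 e of charge at the transition state, and partner B has taken up 0.18 e of charge at the transition state.

How far have the new bonds come? C7-C8 has covered 41% of the way to its product bond order at the transition state, and C4-C3 has covered 30% of the way to its product bond order. The two forming bonds have made 36% of their change in bond order on average. As for its position on the path, the blind forecast that the transition state would be central does not hold: this is an early transition state.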